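Look at the step as drawn: `C[S@@:9](=[O:3])[C:7](C)(CCC(=O)C(F)(F)F)[CH3:2]>>C[S:9][OH:3].C[C:7](CCC(=O)C(F)(F)F)=[CH2:2]`. The step drawn here, read from left to right, is a sulfoxide syn elimination.

Which bonds have to be made and broken? H2-O3 forms, and H2-C2 and C7-S9 break. C2-C7 rises to a double bond. That makes one new bond to hydrogen, with H2 passing from C2 to O3.

What do you have on the left? You have one molecule, a sulfoxide in which S9 carries a methyl group, O3 and C7. S9 is drawn with a defined configuration. And what sits on C7? Besides S9, you find three carbon groups: a plain methyl group, the methyl carbon C2 that bears H2, and a chain of two methylene units ending in a ketone. The carbonyl carbon of that ketone also carries a trifluoromethyl group.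

What do you have on the right? There are two separate molecules. In one, S9 carries a methyl group and O3, and O3 carries the former H2. The sulfur-oxygen bond is drawn double on the left and single here. The other molecule is an alkene with a terminal methylene at C2, and its C7 bears the methyl group and the ketone chain.

All energies are electronic energies in the gas phase; by reaction energy is meant the difference between the separate, relaxed molecules of the two sides; one set of geometries, optimised at B3LYP-D3(BJ)/def2-SVP, serves both levels. This step's reaction energy is 16.3 kcal/mol at M06-2X/def2-TZVP and 18.3 kcal/mol at ωB97M-V/def2-TZVP: the reaction energy shifts by +2.0 kcal/mol. For this class (121 counted steps), the same change of level shifts the reaction energy by +1.9 kcal/mol in the median, by +1.5 kcal/mol to +2.4 kcal/mol in eight of ten; this step, one of those counted, lies inside that span. For a further step of this class, the estimate of the reaction energy at ωB97M-V/def2-TZVP is the value at M06-2X/def2-TZVP plus 1.9 kcal/mol, allowing 0.5 kcal/mol, as far as that span reaches from the median; the margin tells how well the one level can stand in for the other in this class, not how accurate either is. Worked on this step, 16.3 kcal/mol plus 1.9 kcal/mol makes 18.2 kcal/mol; at ωB97M-V/def2-TZVP the calculation gives 18.3 kcal/mol, a gap of 0.1 kcal/mol, inside the margin; taken over unchanged, the value at M06-2X/def2-TZVP would lie 2.0 kcal/mol from the one at ωB97M-V/def2-TZVP.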